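`[H]/N=[C:2]1\[C-:1](C)[CH2:8][NH2+:9]1`

Which bonds, N9-C8 and C1-C8 among them, are made and broken in the step `[H]/N=[C:2]1\[C-:1](C)[CH2:8][NH2+:9]1>>[H]/N=[C:2](\[C:1](C)=[CH2:8])[NH2:9]`? The steps of one class all share one pattern of changing bonds between the same elements; in this step a carbon-nitrogen bond breaks and a carbon-carbon single bond becomes a double bond; the members are steps that start from one molecule, taken from a public data set and computed anew. The class takes in which changing bonds share an atom and leaves out all else in a structure; in size the members go up to 10 non-hydrogen atoms.

The reactant is a ring of four atoms, running from C2 to C1, from C1 to C8, from C8 to N9 and from N9 back to C2. It carries two formal charges and is neutral as a whole: C1 is a carbanion centre with the negative charge, and N9 is a ring nitrogen with two hydrogens and the positive charge. Besides its two ring bonds, C1 bears a methyl group. C8 is a methylene group between C1 and N9. C2 bears, outside the ring, a double bond to a nitrogen that holds one hydrogen. In answer to the question, N9-C8 breaks, and C1-C8 rises to a double bond. The step makes no bond between atoms that were apart. At the saddle point, the reacting atoms form a ring of four atoms. The product is an open chain with no formal charge: N9 is an amino group on C2, and C8 is a methylene end doubly bonded to C1.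

The two barriers told here count from the minimum at the reactant end of the path; in this class one molecule passes through the saddle point; all at B3LYP-D3(BJ)/def2-SVP in the gas phase, the geometries and harmonic frequencies too. To the electronic barrier is added the change in zero-point energy, the energy that a molecule's vibrations keep even at absolute zero. For this step the calculation gives 13.0 kcal/mol in electronic energy and 12.0 kcal/mol with zero-point energy: its correction is -1.0 kcal/mol. 74 steps counted for the class: a median correction of -1.1 kcal/mol, four in five between -1.4 kcal/mol and -0.7 kcal/mol; this step's correction lies inside that range. With only the electronic barrier of a further step in hand: take off 1.1 kcal/mol, keep 0.4 kcal/mol as margin; at least four of five counted steps lay inside. What the median correction gives here, 11.9 kcal/mol, misses the computed 12.0 kcal/mol by 0.1 kcal/mol: inside the margin.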